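The structures as drawn put a definite set of groups on the reacting atoms: `C/[N+:2]([O-:1])=[CH:3]/c1ccc(F)cc1.FC(F)(F)[C:8]#[CH:5]>>C[N:2]1[O:1][C:8](C(F)(F)F)=[CH:5][C@H:3]1c1ccc(F)cc1`. The step drawn here, read from left to right, is a 1,3-dipolar cycloaddition of a nitrone to an alkyne.

In the nitrone, N2 bears a methyl group and a formal positive charge, and O1, bonded to N2, bears a formal negative charge. C3 is joined to N2 by a double bond and carries one hydrogen and a phenyl ring with a fluorine atom para to C3. O1, N2 and C3 therefore make a chain of three atoms, with O1 and C3 at its ends. The alkyne has three carbon atoms. C5 is its terminal carbon and carries one hydrogen, C8 is its internal carbon and carries the trifluoromethyl group, and the triple bond C5-C8 links the two.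

The step as drawn joins each end of the chain to a definite alkyne carbon. C3 is bonded to C5, the carbon with the hydrogen, so C3-C5 forms. O1 is bonded to C8, the carbon with the trifluoromethyl group, so O1-C8 forms. Two bonds form, and no bond breaks. C3-N2 drops to a single bond, and C5-C8, triple in the alkyne, is a double bond in the product.

New in the product is a five-membered ring of O1, N2, C3, C5 and C8, with no formal charge on any atom. In that ring, C3 is a stereocentre of the configuration drawn and bears its hydrogen and the fluorinated phenyl ring, N2 bears the methyl group, C5 bears its hydrogen, and C8 bears the trifluoromethyl group.

Both barriers count from the separated molecules, at B3LYP-D3(BJ)/def2-SVP in the gas phase, with geometries and harmonic frequencies of that level; in this class two molecules meet at the saddle point. The energy that vibrations keep at absolute zero, the zero-point energy, differs between starting point and saddle point: that difference is added. The barrier goes from 6.9 kcal/mol in electronic energy to 7.6 kcal/mol with zero-point energy: by +0.7 kcal/mol. Four in five of 203 counted reactions of the class show a correction from +0.8 kcal/mol to +1.4 kcal/mol, median +1.1 kcal/mol. What to try on a further reaction of the class: add 1.1 kcal/mol, allow a margin of 0.3 kcal/mol; at least four cases in five stayed inside that. For this reaction the sum is 8.0 kcal/mol, the computed barrier 7.6 kcal/mol: a gap of 0.4 kcal/mol, outside the margin.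

How often such an estimate holds was counted on some computed cases of the class; for further cases it may hold less often.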